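`C[C:2](C)(C[C-:3]=[NH2+:5])[C:7](=O)O`

Bonds to make: C3-C2 forms and C3-C7 forms. Bond to give up: C2-C7 breaks. That is the whole ledger of made and broken bonds.

I look at the starting structure, `C[C:2](C)(C[C-:3]=[NH2+:5])[C:7](=O)O`. C2 carries two methyl groups, a methylene group and the carboxyl carbon C7. The methylene group links C2 to C3. C3 is drawn with a negative formal charge and a double bond to N5, which is drawn positive.

Now the product, `C[C:2]1(C)C[C:3]1([C:7](=O)O)[NH2:5]`. C3 is bonded to C2, and a small ring is closed through the methylene group. C7 has left C2 and sits on C3. C3-N5 drops to a single bond, and N5 is a plain amino group. So the carboxyl group migrates from C2 to its neighbour but one, and the ring closes in the same step.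

At the saddle point the reacting atoms C2, C3 and C7 form a ring of three atoms. I accept that and move on.

Next I need energies, and a convention for them. Here energies are given in electronic energy at B3LYP-D3(BJ)/def2-SVP in the gas phase, unless something else is named, and a barrier is counted from the minimum at the reactant end of the path. The saddle point and the minima on both sides were optimised at that level; the other levels are single points on those structures.

What is open? How high is the climb to this three-atom ring? By how much does the number move when the level changes?

Shifts before values. I begin by taking away the correction term in the name: going from B3LYP-D3(BJ)/def2-SVP to B3LYP/def2-SVP//B3LYP-D3(BJ)/def2-SVP, in electronic energy in the gas phase, moves the barrier, counted from the minimum at the reactant end of the path, by 0.9 kcal/mol, which counts as about the same.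

Then I change both parts of the name: going from B3LYP-D3(BJ)/def2-SVP to ωB97M-V/def2-TZVP//B3LYP-D3(BJ)/def2-SVP, in electronic energy in the gas phase, raises the barrier, counted from the minimum at the reactant end of the path, by 1.9 kcal/mol.

Now the barriers themselves, in that order of levels: keeping the structures of the saddle point and of the minima on both sides as B3LYP-D3(BJ)/def2-SVP gave them, the barrier in electronic energy above the minimum at the reactant end of the path in the gas phase is 21.5 kcal/mol at B3LYP-D3(BJ)/def2-SVP, 22.4 kcal/mol at B3LYP/def2-SVP and 23.4 kcal/mol at ωB97M-V/def2-TZVP.

Where does the path end in energy? At the geometry's own level I find a reaction energy in electronic energy between the minima at the two ends of the path at B3LYP-D3(BJ)/def2-SVP in the gas phase that comes to -24.0 kcal/mol. The next level yields a reaction energy in electronic energy between the minima at the two ends of the path at B3LYP/def2-SVP//B3LYP-D3(BJ)/def2-SVP in the gas phase that comes to -23.9 kcal/mol. The remaining level leaves me with a reaction energy in electronic energy between the minima at the two ends of the path at ωB97M-V/def2-TZVP//B3LYP-D3(BJ)/def2-SVP in the gas phase that comes to -22.7 kcal/mol.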